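A: How high is the barrier of this step? Take the reaction as drawn: `N(S(=O)(=O)CCC)c1ccc(c(N(C[CH:7]=[CH2:1])C(c2cnoc2C)=O)[c:8]1)C>>[c:8]12c(N(C[C@H:7]2[CH2:1])C(c2c(C)onc2)=O)c(C)ccc1NS(CCC)(=O)=O`.

B: Which bonds change?

A: C7-C8 forms, and C1-C7 becomes single. In the reactant, C8 is a ring carbon that carries the radical and bears no hydrogen.

B: What sits next to the reacting atoms?

A: One ring neighbour of C8 bears the amide nitrogen, and the other bears the sulfonamide nitrogen. C7 is joined to a methylene group on that same amide nitrogen, and C1 is the terminal methylene of the alkene. In the product, C1 carries the radical.

B: What class of step is this?

A: The step is a closure of a five-membered ring by an aryl radical on an allyl group.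

B: How close do C7 and C8 stand at the transition state, and how long is C1-C7 there?

A: The optimised structure shows C7-C8 at 2.30 Å in the transition state and C1-C7 at 1.34 Å at the saddle.

B: And C1-C7 on the reactant side?

A: There the calculation yields C1-C7 at 1.32 Å at the path's start.

B: On the product side?

A: The new bond shows C7-C8 measuring 1.53 Å at the product end of the path, beside a C1-C7 separation of 1.48 Å at the path's product end.

B: Now the barrier.

A: Here the zero is the path's first minimum, with gas-phase free energy (298 K and 1 atm, low modes treated after Grimme). The energies and coordinates were taken from OrbMol v2, a neural network potential. For this step, the calculation finds a 4.0 kcal/mol barrier. One initial conformer lies behind the barrier.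

B: Where does the step finish?

A: This step has a reaction energy that comes to -32.1 kcal/mol between the minima at either end. The potential imitates ωB97M-V in def2-TZVPD.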